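`C#Cc1[nH]n[n:1][cH:6]1`

Notes to self, hydrogen shift on the ethynyl triazole. The ring in which the bonds change has three atoms: N1, C6 and H6. N1 and C6 are neighbours in the five-membered ring, and H6 is the hydrogen that C6 carries in the reactant. Everything that happens in this step happens inside that small triangle.

The reactant is `C#Cc1cnn[nH]1`, with labels `C#Cc1[nH]n[n:1][cH:6]1`. The five-membered ring holds three nitrogens and two carbons. One carbon bears the ethynyl group; the other is C6 with H6. The nitrogen next to the ethynyl-bearing carbon already has a hydrogen of its own, and that hydrogen stays where it is. N1 has no hydrogen at the start.

The product is `C#CC1=[C+]N[N-]N1`, with labels `C#CC1=[C+:6][NH:1][N-]N1`. Here the former H6 sits on N1. As drawn, C6 has a formal positive charge and no hydrogen, and the middle nitrogen has a formal negative charge. The ethynyl group and the other ring atoms keep their partners.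

The list of changes has two entries. C6-H6 breaks. N1-H6 forms. The whole reaction is `C#Cc1[nH]n[n:1][cH:6]1>>C#CC1=[C+:6][NH:1][N-]N1`.

Questions for the walk along the path. Where do the two bonds to H6 stand near the start of the stretch? Where does the transition state lie? How do the two bonds to H6 stand there? How high is the barrier? Does the path have one stage or several?

Conventions before any number: by bond order is meant the Wiberg bond order in the IAO basis, by charge the IAO charge. Also, what follows is electronic energy at B3LYP-D3(BJ)/def2-SVP in the gas phase wherever nothing else is named, with each barrier counted from the minimum at the reactant end of the path.

On the number of stages, the path runs in one stage.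

Start near the reactant end and look at H6: how long is its bond to C6, and what is the distance to N1? The calculation gives that at 14% of the stretch of the path in which the bonds change the electronic energy at B3LYP-D3(BJ)/def2-SVP in the gas phase is 62.2 kcal/mol above the minimum at the reactant end of the path, with N1-H6 at 1.50 Å (bond order 0.09), C6-H6 at 1.16 Å (0.82).

Next thing to look at is the top of the profile, again through the two distances from H6 and the two bond orders. On its place, the transition state lies at 56% of the stretch of the path in which the bonds change. The calculation gives that at 56% of the stretch of the path in which the bonds change the electronic energy at B3LYP-D3(BJ)/def2-SVP in the gas phase is 87.2 kcal/mol above the minimum at the reactant end of the path, with N1-H6 at 1.19 Å (bond order 0.48), C6-H6 at 1.38 Å (0.38). As a label for this, judged by how far the bond changes have come, the transition state is central.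

How are the two changes spread over the stretch? For the bond to nitrogen, N1-H6 reaches half of its change at 52% of the stretch of the path in which the bonds change. For the bond to carbon, C6-H6 reaches half of its change at 48% of that stretch.

Last, the height of the climb. For the path itself the calculation gives a barrier of 87.2 kcal/mol in electronic energy above the minimum at the reactant end of the path at B3LYP-D3(BJ)/def2-SVP in the gas phase. With the energy redone on the same geometries, the calculation gives a barrier of 86.7 kcal/mol in electronic energy above the minimum at the reactant end of the path at ωB97M-V/def2-TZVP//B3LYP-D3(BJ)/def2-SVP in the gas phase.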